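In `C[O:1][C:9][CH2:4]F>>C[O:1]/[CH:9]=[CH:4]\F`, H4-C9 forms. H4-C4 breaks in the same step. The reactant `C[O:1][C:9][CH2:4]F` has C9 bonded to two neighbours as drawn, O1 and C4, while C4 carries the fluorine, H4 and a second hydrogen. The product `C[O:1]/[CH:9]=[CH:4]\F` has the former H4 on C9, and C4 keeps the fluorine and its other hydrogen. C4-C9 rises to a double bond in the same step, and C9 keeps O1 as a neighbour. The methyl group on O1 is drawn alike on both sides. As drawn, from left to right, this step is a 1,2-shift of hydrogen in a singlet carbene.

The drawing leaves the energies open. How high is the barrier for the passage of H4 between C4 and C9? What energy separates the two sides? And how far does each of these numbers differ from one level of theory to another? The saddle point and the minima on both sides were optimised at B3LYP-D3(BJ)/def2-SVP in the gas phase, and every other level named below is a single point on those structures. Throughout, energies are given in electronic energy at B3LYP-D3(BJ)/def2-SVP in the gas phase, unless something else is named, and a barrier is counted from the reactant at its lowest located minimum.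

The passage of H4 from C4 to C9 has a barrier in electronic energy above the reactant at its lowest located minimum at B3LYP-D3(BJ)/def2-SVP in the gas phase that comes to 18.3 kcal/mol. The step as a whole comes with a reaction energy of -46.2 kcal/mol in electronic energy between the separate, relaxed molecules of the two sides at B3LYP-D3(BJ)/def2-SVP in the gas phase.

What does M06-2X/6-31G(d) give for this saddle point? The calculation yields a barrier in electronic energy above the reactant at its lowest located minimum at M06-2X/6-31G(d)//B3LYP-D3(BJ)/def2-SVP in the gas phase that comes to 20.2 kcal/mol. The two sides are then separated by a reaction energy of -45.8 kcal/mol in electronic energy between the separate, relaxed molecules of the two sides at M06-2X/6-31G(d)//B3LYP-D3(BJ)/def2-SVP in the gas phase. In electronic energy in the gas phase, the change from B3LYP-D3(BJ)/def2-SVP to M06-2X/6-31G(d)//B3LYP-D3(BJ)/def2-SVP raises the barrier, counted from the reactant at its lowest located minimum, by 1.9 kcal/mol.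

The two levels that remain share a basis set and differ in the functional. Which barrier belongs to PBE0-D3(BJ)/def2-TZVP on these structures? The step there has a barrier in electronic energy above the reactant at its lowest located minimum at PBE0-D3(BJ)/def2-TZVP//B3LYP-D3(BJ)/def2-SVP in the gas phase that comes to 17.0 kcal/mol. Its two sides are separated by a reaction energy of -45.6 kcal/mol in electronic energy between the separate, relaxed molecules of the two sides at PBE0-D3(BJ)/def2-TZVP//B3LYP-D3(BJ)/def2-SVP in the gas phase. In electronic energy in the gas phase, the change from B3LYP-D3(BJ)/def2-SVP to PBE0-D3(BJ)/def2-TZVP//B3LYP-D3(BJ)/def2-SVP lowers the barrier, counted from the reactant at its lowest located minimum, by 1.3 kcal/mol.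

Next comes ωB97X-D/def2-TZVP, again on the structures of the original optimisation. Here the step shows a barrier in electronic energy above the reactant at its lowest located minimum at ωB97X-D/def2-TZVP//B3LYP-D3(BJ)/def2-SVP in the gas phase that comes to 19.0 kcal/mol. For the two sides, the computed value is a reaction energy of -44.5 kcal/mol in electronic energy between the separate, relaxed molecules of the two sides at ωB97X-D/def2-TZVP//B3LYP-D3(BJ)/def2-SVP in the gas phase. In electronic energy in the gas phase, the change from B3LYP-D3(BJ)/def2-SVP to ωB97X-D/def2-TZVP//B3LYP-D3(BJ)/def2-SVP moves the barrier, counted from the reactant at its lowest located minimum, by 0.7 kcal/mol, which counts as about the same.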